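Study notes on this step, starting with the groups at the reacting atoms, as drawn in `CCC(=O)[N-:3][N+:9](C)=[CH2:8].Br[C:4]#[CH:5]>>CCC(=O)[N:3]1[N:9](C)[CH2:8][C:4](Br)=[CH:5]1`: a propanoyl group on N3, a methyl group on N9, two hydrogens on C8, bromine on C4 and hydrogen on C5. As drawn, from left to right, this step is a 1,3-dipolar cycloaddition of an azomethine imine to an alkyne.

The azomethine imine `CCC(=O)[N-:3][N+:9](C)=[CH2:8]` has the chain N3, N9, C8 at its reacting end. N3 carries the formal minus charge and is bonded to the carbonyl carbon of the propanoyl group and to N9. N9 carries the formal plus charge; it has a single bond to N3, a double bond to C8 and the methyl group as its third substituent. C8 is a methylene end. The molecule is neutral overall, with its two formal charges on neighbouring nitrogens. The carbonyl oxygen and the ethyl part of the propanoyl group stand outside the bonds that change.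

The alkyne `Br[C:4]#[CH:5]` is just two carbons, C4 and C5, joined by a triple bond, with one substituent on each.

Now the pairing as drawn. The two ends of the chain, C8 and N3, meet the two alkyne carbons: C8 goes to the bromine-bearing C4, and N3 goes to the hydrogen-bearing C5. Two bonds form, C8-C4 and N3-C5. C8-N9 drops to a single bond, and C4-C5 drops to a double bond.

What is new in `CCC(=O)[N:3]1[N:9](C)[CH2:8][C:4](Br)=[CH:5]1` is a five-membered ring with two neighbouring nitrogens. The formal charges are gone, and the ring holds one carbon-carbon double bond, with bromine on one of its carbons.

The geometries come from B3LYP-D3(BJ)/def2-SVP; the barriers, electronic energies in the gas phase, count from the separated molecules. 7.0 kcal/mol at B3LYP-D3(BJ)/def2-SVP, 9.8 kcal/mol at B3LYP-D3(BJ)/def2-TZVP: this step's barrier moves by +2.8 kcal/mol between the two. In its class, 53 steps computed alike, the same change comes to +3.3 kcal/mol in the median and to between +2.9 kcal/mol and +4.3 kcal/mol in eight of ten: this step lies under the lower end of that span. In eight of ten or more of these steps the class's median, added to the barrier at B3LYP-D3(BJ)/def2-SVP, gave the barrier at B3LYP-D3(BJ)/def2-TZVP to within 1.0 kcal/mol: on a next step of the class computed alike allow for that much. On this step itself 7.0 kcal/mol with the median added gives 10.3 kcal/mol, 0.5 kcal/mol from the 9.8 kcal/mol at B3LYP-D3(BJ)/def2-TZVP: within that allowance; the allowance is the longer of the span's two sides, so a step beyond the span's nearer end can still lie within the allowance; with nothing added the two barriers lie 2.8 kcal/mol apart; this step is itself among the 53 steps counted.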